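`C[Si](C)(C)O[C:9]1=[CH:8][C:4](=O)[C@@H:3]1C>>C[Si](C)(C)O/[C:9](=[CH:3]/C)[CH:8]=[C:4]=O`

`C[C@@H:3]1[C:4](=O)[CH:8]=[C:9]1c1c(F)c(F)c(F)c(F)c1F>>C/[CH:3]=[C:9](/c1c(F)c(F)c(F)c(F)c1F)[CH:8]=[C:4]=O`

As drawn, from left to right, either reaction is an electrocyclic ring opening of a cyclobutenone to a vinylketene.

Common to both reactions are a four-membered carbon ring, the ketone in it, its one carbon-carbon double bond and a methyl group on a ring carbon. C4 is the carbonyl carbon and is bonded to C3 and C8 in the ring. C3 carries the methyl group and one hydrogen, and is also bonded to C9. C8 carries one hydrogen and is joined by the ring double bond to C9. One bond breaks, C4-C3, and this opens the ring; no bond forms between atoms that were apart. C8-C9 drops to a single bond. C9-C3 rises to a double bond. C4-C8 rises to a double bond, and C4 keeps its oxygen.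

The one group that is changed stands on C9. In the trimethylsiloxy member C9 carries an oxygen, and that oxygen carries a silicon atom with three methyl groups. In the pentafluorophenyl member C9 carries a benzene ring through a ring carbon, with fluorine on each of the five remaining ring positions. C9 is no end of the breaking bond: it is the direct neighbour of C3, which loses a bond, and both of its ring bonds change order. Each product is an open chain: the ketene unit of oxygen, C4 and C8, with C8 bonded to C9, and C9 doubly bonded to C3, which keeps its methyl group.

The numbers compared are electronic energies in the gas phase; at 1.0 kcal/mol or less a gap counts as too close to call; each structure is the one optimised at B3LYP-D3(BJ)/def2-SVP, whatever the level of its energy; the two barriers have the same kind of zero: the reactant at its lowest located minimum.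

For the trimethylsiloxy member the barrier at B3LYP-D3(BJ)/def2-SVP is 27.2 kcal/mol, for the pentafluorophenyl member it is 30.7 kcal/mol: the trimethylsiloxy member has the lower barrier, by 3.5 kcal/mol.

At ωB97M-V/def2-TZVP the calculation gives 30.6 kcal/mol for the trimethylsiloxy member and 33.7 kcal/mol for the pentafluorophenyl member: the two lie 3.1 kcal/mol apart, and the trimethylsiloxy member has the lower barrier.

The trimethylsiloxy member's barrier moves by +3.4 kcal/mol from B3LYP-D3(BJ)/def2-SVP to ωB97M-V/def2-TZVP, the pentafluorophenyl member's by +3.0 kcal/mol; the gap, the pentafluorophenyl member's barrier less the trimethylsiloxy member's, goes from +3.5 kcal/mol to +3.1 kcal/mol: a move of 0.4 kcal/mol.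

Across 350 counted pairs of 307 reactions in this class, barriers move by 3.1 kcal/mol in the median, gaps by 0.5 kcal/mol, each taken without its sign; in eight of ten pairs the gap moves by 0.9 kcal/mol at most; the order that is called at B3LYP-D3(BJ)/def2-SVP, in 237 pairs, stands at ωB97M-V/def2-TZVP in 192, is turned round in none and is too close to call in 45; the count takes in this pair too.

When a further pair of the class is taken up, take the gap at B3LYP-D3(BJ)/def2-SVP as the estimate of the gap at ωB97M-V/def2-TZVP, usually to within 0.9 kcal/mol; the barriers themselves move at least twice as far: 3.1 kcal/mol in the median against 0.5 kcal/mol; these numbers leave aside how near either level comes to the truth.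

This pair's own move of the gap, 0.4 kcal/mol, lies within the 0.9 kcal/mol that covers eight cases of ten; the pair's order holds: the trimethylsiloxy member has the lower barrier at B3LYP-D3(BJ)/def2-SVP and at ωB97M-V/def2-TZVP.

How often such an estimate holds was counted on some computed cases of the class; for further cases it may hold less often.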